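In `C[C:2]1=[CH:6][CH:8]=[CH:5][C@@H:3]1[SiH3:1]>>C[C@@:2]1([SiH3:1])[CH:6]=[CH:8][CH:5]=[CH:3]1`, two bonds to silicon are at stake: Si1-C3 breaks and Si1-C2 forms. The ring of five carbons has to rearrange its double bonds as well. C3-C5 rises to a double bond and C6-C8 rises to a double bond, while C2-C6 drops to a single bond and C8-C5 drops to a single bond. C2 and C3 are neighbours in the ring, and the bond between them stays in place. In the reactant, C2 carries the methyl group and C3 carries the silyl group and a hydrogen. In the product, C2 carries both groups and C3 keeps its hydrogen. The step drawn here, read from left to right, is a [1,5]-sigmatropic shift of a silyl group around a cyclopentadiene ring.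

The saddle point and the minima on both sides were optimised at B3LYP-D3(BJ)/def2-SVP in the gas phase. Every other level named here is a single point on those structures. What does this silyl shift cost, and how much does the figure depend on the level used? And what is the energy balance between the two sides?

Unless something else is named, an energy here is an electronic energy at B3LYP-D3(BJ)/def2-SVP in the gas phase, and a barrier is counted from the reactant at its lowest located minimum. For the level of the geometry, the calculation has a barrier in electronic energy above the reactant at its lowest located minimum at B3LYP-D3(BJ)/def2-SVP in the gas phase that comes to 15.3 kcal/mol. One change of basis set gives a barrier in electronic energy above the reactant at its lowest located minimum at B3LYP-D3(BJ)/6-31G(d)//B3LYP-D3(BJ)/def2-SVP in the gas phase that comes to 15.5 kcal/mol. The next basis set gives a barrier in electronic energy above the reactant at its lowest located minimum at B3LYP-D3(BJ)/def2-TZVP//B3LYP-D3(BJ)/def2-SVP in the gas phase that comes to 15.2 kcal/mol. Changing the functional brings a barrier in electronic energy above the reactant at its lowest located minimum at PBE0-D3(BJ)/def2-SVP//B3LYP-D3(BJ)/def2-SVP in the gas phase that comes to 12.8 kcal/mol. A further functional brings a barrier in electronic energy above the reactant at its lowest located minimum at ωB97X-D/def2-SVP//B3LYP-D3(BJ)/def2-SVP in the gas phase that comes to 15.2 kcal/mol. The remaining level, which has its own functional and basis set, gives a barrier in electronic energy above the reactant at its lowest located minimum at ωB97M-V/def2-TZVP//B3LYP-D3(BJ)/def2-SVP in the gas phase that comes to 13.6 kcal/mol.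

Now the balance between reactant and product. The level of the geometry has a reaction energy in electronic energy between the separate, relaxed molecules of the two sides at B3LYP-D3(BJ)/def2-SVP in the gas phase that comes to 3.7 kcal/mol. The two other basis sets give a reaction energy in electronic energy between the separate, relaxed molecules of the two sides at B3LYP-D3(BJ)/6-31G(d)//B3LYP-D3(BJ)/def2-SVP in the gas phase that comes to 3.6 kcal/mol and a reaction energy in electronic energy between the separate, relaxed molecules of the two sides at B3LYP-D3(BJ)/def2-TZVP//B3LYP-D3(BJ)/def2-SVP in the gas phase that comes to 3.6 kcal/mol. The next two functionals give a reaction energy in electronic energy between the separate, relaxed molecules of the two sides at PBE0-D3(BJ)/def2-SVP//B3LYP-D3(BJ)/def2-SVP in the gas phase that comes to 3.8 kcal/mol and a reaction energy in electronic energy between the separate, relaxed molecules of the two sides at ωB97X-D/def2-SVP//B3LYP-D3(BJ)/def2-SVP in the gas phase that comes to 3.8 kcal/mol. The remaining level has a reaction energy in electronic energy between the separate, relaxed molecules of the two sides at ωB97M-V/def2-TZVP//B3LYP-D3(BJ)/def2-SVP in the gas phase that comes to 3.2 kcal/mol.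

Back to the cost of the shift, level by level, with the geometry's own level as the reference. For the first basis set, in electronic energy in the gas phase, the change from B3LYP-D3(BJ)/def2-SVP to B3LYP-D3(BJ)/6-31G(d)//B3LYP-D3(BJ)/def2-SVP moves the barrier, counted from the reactant at its lowest located minimum, by 0.2 kcal/mol, which counts as about the same. For the second, in electronic energy in the gas phase, the change from B3LYP-D3(BJ)/def2-SVP to B3LYP-D3(BJ)/def2-TZVP//B3LYP-D3(BJ)/def2-SVP moves the barrier, counted from the reactant at its lowest located minimum, by 0.1 kcal/mol, which counts as about the same. Turning to the functionals, in electronic energy in the gas phase, the change from B3LYP-D3(BJ)/def2-SVP to PBE0-D3(BJ)/def2-SVP//B3LYP-D3(BJ)/def2-SVP lowers the barrier, counted from the reactant at its lowest located minimum, by 2.5 kcal/mol. For the next of them, in electronic energy in the gas phase, the change from B3LYP-D3(BJ)/def2-SVP to ωB97X-D/def2-SVP//B3LYP-D3(BJ)/def2-SVP moves the barrier, counted from the reactant at its lowest located minimum, by 0.1 kcal/mol, which counts as about the same. For the remaining level, in electronic energy in the gas phase, the change from B3LYP-D3(BJ)/def2-SVP to ωB97M-V/def2-TZVP//B3LYP-D3(BJ)/def2-SVP lowers the barrier, counted from the reactant at its lowest located minimum, by 1.7 kcal/mol.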